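First thought on seeing `C[C:3](C)(C[CH3:2])[OH:4]>>C[C:3]1(C)C[CH2:2]1.[OH2:4]`: a tertiary alcohol loses water and a ring closes. C3 carries two methyl groups and the hydroxyl group, and C2 is the end carbon of the ethyl group. C2-H2 and C3-O4 break, while O4-H2 and C2-C3 form. The hydrocarbon `CC1(C)CC1` has a ring of three carbons, and the other product is water, `O`.

How hard should this step be? The forecaster judged the hydroxyl group a poor leaving group with no catalyst present. It reasoned that the departing oxygen would need a strong push from the incoming hydrogen. The forecaster thought the hydrogen on primary C2 unactivated, and it inferred that the transfer would be difficult as well. The forecaster argued that forming the three-membered ring would add a heavy cost on top of this. It expected a barrier typical of uncatalysed eliminations from alcohols, made harder by the forming ring.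

Where on the path should the saddle point lie? The forecaster reasoned that an endothermic step with the ring appearing there should have a late transition state. It expected the hydrogen to be well along its way from carbon to oxygen. It guessed one length for C2-H2 and one for O4-H2 to go with that picture.

What does the calculation find? It locates a saddle point with a single imaginary frequency of 1912i cm-1, and the path runs in one stage.

The hydrogen in transit comes next. The path takes C2-H2 from C2-H2 at 1.10 Å at the reactant end of the path to C2-H2 at 1.36 Å at the transition state. The forecast of 1.38 Å for C2-H2 is 0.02 Å longer than the calculated value and counts as a hit. The water molecule formed has O4-H2 at 0.97 Å at the product end of the path, set against O4-H2 at 1.26 Å at the transition state. The forecast of 1.30 Å for O4-H2 is 0.04 Å longer than the calculated value and counts as a hit. C2-H2 makes up 49% of the stretching of the four forming and breaking bonds in the imaginary mode, and O4-H2 makes up 51% of the stretching of the four forming and breaking bonds in the imaginary mode. Along the path C2-H2 and O4-H2 change together.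

What of the two bonds between the heavy atoms? The path takes C3-O4 from C3-O4 at 1.43 Å at the reactant end of the path to C3-O4 at 2.35 Å at the transition state. For C2-C3 the optimised structure has C2-C3 at 2.20 Å, and the cyclic product has C2-C3 at 1.52 Å at the product end of the path.

The electrons are the next question. By bond order is meant the Wiberg bond order in the IAO basis, by charge the IAO charge, at B3LYP-D3(BJ)/def2-SVP. H2 starts with a charge of 0.12 e on H2 at the reactant end of the path and arrives with a charge of 0.24 e on H2 at the transition state. O4 goes from a charge of -0.55 e on O4 at the reactant end of the path to a charge of -0.76 e on O4 at the transition state.

How far has each bond come? Among the bonds that break, the bond order of C3-O4 at the transition state, 0.28, is smaller than that of C2-H2, 0.49. Among those that form, the bond order of O4-H2 at the transition state, 0.39, is larger than that of C2-C3, 0.25. C3-O4 has made 71% of its change in bond order at the transition state, and C2-H2 has made 49% of its change in bond order. O4-H2 has made 45% of its change in bond order, and C2-C3 has made 26% of its change in bond order. On average the four forming and breaking bonds stand at 48% of their change in bond order. As to the place of the saddle point on the path, the blind forecast that the transition state would be late does not hold: the transition state is central.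

That leaves the energy. What follows is electronic energy at ωB97M-V/def2-TZVP on geometries from B3LYP-D3(BJ)/def2-SVP in the gas phase wherever nothing else is named, with each barrier counted from the minimum at the reactant end of the path. The step as a whole comes with a reaction energy of 19.7 kcal/mol in electronic energy between the minima at the two ends of the path at ωB97M-V/def2-TZVP//B3LYP-D3(BJ)/def2-SVP in the gas phase.

How high is the pass? Keeping the structures of the saddle point and of the minima on both sides as B3LYP-D3(BJ)/def2-SVP gave them, the barrier in electronic energy above the minimum at the reactant end of the path in the gas phase is 93.5 kcal/mol at B3LYP-D3(BJ)/def2-SVP, 98.6 kcal/mol at M06-2X/def2-TZVP and 95.6 kcal/mol at ωB97M-V/def2-TZVP. The blind forecast of 76.0 kcal/mol for the barrier in electronic energy above the minimum at the reactant end of the path at ωB97M-V/def2-TZVP//B3LYP-D3(BJ)/def2-SVP in the gas phase lies 19.6 kcal/mol under the calculated value.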